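`C=[C:1]([NH:7]N)[CH2:8][C:6]#N`

What does this step do to its atoms, and how does its barrier depend on the calculation behind it? Start from the groups on the reacting atoms as drawn, where C1 carries a hydrazino group through N7 and a methylene end through its double bond, and C8 carries the cyano group: `C=[C:1]([NH:7]N)[CH2:8][C:6]#N>>C=[C:1]=[CH2:8].N#[C:6][NH:7]N`. A carbon-nitrogen bond forms, a carbon-carbon bond breaks, a carbon-nitrogen bond breaks and a carbon-carbon single bond becomes a double bond: this step and the other members of its class, steps that start from one molecule, taken from two public data sets and computed anew, share this pattern of bonds. The sorting looks at the changing bonds and at which of them share an atom, at nothing beyond in the molecule; the members hold up to 10 non-hydrogen atoms.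

The reactant is a single open-chain molecule. C1 is an alkene carbon, with single bonds to N7 and to C8. N7 bears one hydrogen and the terminal amino nitrogen. C8 is a methylene carbon lying between C1 and C6, and C6 is the carbon of the cyano group, triply bonded to its unlabelled nitrogen. As drawn, N7 and C6 are two atoms apart from C8 and C1 on the chain, and no bond joins them. In this step N7-C6 forms, C8-C6 breaks and N7-C1 breaks, while C8-C1 rises to a double bond. At the saddle point the reacting atoms C1, C8, C6 and N7 form a ring of four atoms. Two molecules result: allene, in which C1 now bears two double bonds, and a cyano hydrazine, in which C6 now bears N7 in place of C8.

Counted from the minimum at the reactant end of the path: electronic energies, gas phase, geometries from B3LYP-D3(BJ)/def2-SVP throughout. This step's barrier is 87.6 kcal/mol at B3LYP/def2-SVP and 88.0 kcal/mol at B3LYP-D3(BJ)/def2-SVP: it moves by +0.4 kcal/mol. Of its class 419 steps are computed alike: for them that move has a median of -0.5 kcal/mol, and eight of ten lie between -1.5 kcal/mol and +0.1 kcal/mol: this step lies over the upper end of that span. A small median move, -0.5 kcal/mol: the allowance is what to mind; for a next step computed alike expect the barrier at B3LYP-D3(BJ)/def2-SVP within 1.0 kcal/mol of its barrier at B3LYP/def2-SVP plus the class's median: of the steps counted, eight of ten or more bear that out. With nothing added this step's barriers at B3LYP/def2-SVP and at B3LYP-D3(BJ)/def2-SVP lie 0.4 kcal/mol apart; with the median added the sum reads 87.1 kcal/mol and misses by 0.9 kcal/mol: within the allowance; here the barrier at B3LYP/def2-SVP taken as it is lies nearer than the sum; the allowance is the longer of the span's two sides from the median, so a step beyond the end nearer the median can still lie within the allowance. This step is itself among the 419 steps counted.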